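On the left of `O=[C:4]1CC[CH2:9][NH:5]1>>[H]/[N:5]=[CH:9]/CC[CH:4]=O`, C4 carries the carbonyl oxygen and a methylene group, N5 is bonded to C4 and carries one hydrogen, and C9, bonded to N5, is a methylene carbon holding H9, a further hydrogen and a second methylene group. A class here gathers steps in which the same bonds change; in this step a carbon-hydrogen bond forms, a carbon-hydrogen bond breaks, a carbon-nitrogen bond breaks and a carbon-nitrogen single bond becomes a double bond; its fellow members are steps that start from one molecule, from two public data sets, recomputed here. The class takes in which changing bonds share an atom and leaves out all else in a structure; in size the members go up to 10 non-hydrogen atoms. The reactant is a lactam, one ring of five atoms, closed by the two methylene groups between C9 and C4. The product holds the same atoms in an open chain, an isomer of the reactant. Start at the amide link: C4-N5 breaks, and that opens the ring. C9-H9 breaks too, and C4-H9 forms. C9-N5 rises to a double bond. At the saddle point C4, H9, C9 and N5 form a ring of four atoms. New in the product are an aldehyde and an imine at the two ends of the chain: C4 now bears the former H9 and its oxygen, C9 bears one hydrogen and the double bond to N5, and N5 bears one hydrogen. Measured from the minimum at the reactant end of the path, the two barriers share one level, B3LYP-D3(BJ)/def2-SVP in the gas phase, which also gave geometries and harmonic frequencies; in this class one molecule passes through the saddle point. The zero-point energy is the vibrational energy left at absolute zero; the saddle point's share less the starting point's is added to the electronic barrier. With zero-point energy the barrier of this step reads 89.6 kcal/mol, in electronic energy 94.6 kcal/mol: they differ by the correction, -5.0 kcal/mol. 83 steps of the class are counted: their median correction is -4.1 kcal/mol, and four of five run from -5.1 kcal/mol to -3.6 kcal/mol; this step's correction lies inside that range. To estimate a further step of this class, take 4.1 kcal/mol off its electronic barrier and expect to be within 1.0 kcal/mol, as for at least four in five counted steps. For this step the median correction gives 90.5 kcal/mol, the computed barrier 89.6 kcal/mol: a gap of 0.9 kcal/mol, inside the margin.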